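`C[C@@H]1Cc2noc(Cc3ccc(C#N)cc3)c2[C:3](=[O:2])C1.[RuH2:5]<-1<-2(<-[P](CC[NH:6]2CC[P]1(C)C)(C)C)<-[C-]#[O+]`

Next to the metal Ru5 sit the hydride H5, a second hydride and the nitrogen N6, which bears H6, in this step: `C[C@@H]1Cc2noc(Cc3ccc(C#N)cc3)c2[C:3](=[O:2])C1.[RuH2:5]<-1<-2(<-[P](CC[NH:6]2CC[P]1(C)C)(C)C)<-[C-]#[O+]>>C[C@@H]1Cc2noc(Cc3ccc(C#N)cc3)c2[C@H:3]([O-:2])C1.[RuH+:5]<-1<-2(<-[NH:6](CC[P]1(C)C)CC[P]2(C)C)<-[C-]#[O+]`. The step is the shift of a hydride from a pincer complex of ruthenium to a carbonyl group, as far as the ion pair. At the start Ru5 carries carbon monoxide and an amine pincer with two dimethylphosphino arms. Both energies and geometries were obtained with a neural network potential, OrbMol v2. The partner of the complex is a ketone, in which C3 carries O2 within a carbocycle. That carbocycle also carries a methyl group and is fused to an isoxazole, and a cyanobenzyl group sits at the end of the isoxazole. In the drawing C3-H5 forms, and Ru5-H5 breaks. In the drawing, C3 ends as a stereocentre, O2 as an alkoxide oxygen, and the metal fragment as a cation that keeps the second hydride, the carbon monoxide and the pincer. The methyl group, the isoxazole and the cyanobenzyl group pass through the step unchanged.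

The drawing leaves several questions open. Do the partners already meet in the starting form? How far has H5 travelled at the top of the barrier, and does H6 reach O2 there? Where do H5 and H6 rest in the final form? At the start the two drawn molecules form a single complex. No bond lengths are given for the start and the end, as too few were checked. The contacts of the travelling hydride come first. C3-H5 is 1.58 Å at the top of the barrier, and Ru5-H5 stands at 1.75 Å at the top of the barrier. The contacts of the amine hydrogen come next. O2···H6 measures 2.02 Å at the top of the barrier, and N6-H6 measures 1.03 Å at the top of the barrier. The ketone and the metal supply further distances. O2-C3 comes to 1.26 Å at the top of the barrier, and Ru5-N6 is 2.18 Å at the top of the barrier. The angles at both hydrogens complete the geometry. At the top of the barrier the angle Ru5-H5-C3 comes to 146°, and the angle N6-H6-O2 is 148° at the top of the barrier. At the end H5 still bridges to Ru5, though no bond is drawn. At the end H6 is still on N6 and holds O2, and the two ions lie together as a pair.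

OrbMol v2 approximates ωB97M-V/def2-TZVPD; a small network taught at this level on like steps corrected the electronic energies. The electronic energies contain no zero-point energy, while a hydrogen moves in this step. The measure is gas-phase electronic energy, from the starting minimum. The path from the starting form crosses a barrier of 8.1 kcal/mol. One conformer and arrangement of the partners was followed, and a lower one may exist. The end lies 4.7 kcal/mol above the start, leaving a return barrier of 3.4 kcal/mol. The earlier and later steps of the cycle were not calculated.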